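On seeing the structures, the forecaster thought of a formyl carbon walking from one carbon to another. The starting material is `N/C=C(\N)CCC=O` and the product is `NC(C=O)C1(N)CC1`; with labels on the reacting atoms the step reads `N/[CH:8]=[C:2](\N)C[CH2:9][CH:6]=O>>N[CH:8]([CH:6]=O)[C:2]1(N)C[CH2:9]1`. The aldehyde carbon C6 hangs on the chain methylene C9. The alkene carbons C2 and C8 each carry an amino group. In the product C6 sits on C8, and C9 is tied to C2 in a three-membered ring. So C9-C6 breaks, C6-C8 forms, C9-C2 forms, and C2-C8 drops to a single bond. The four reacting atoms make a ring of four at the transition state.

The forecaster reasoned that the two amino groups would push electron density into the alkene, so that C8 could attack the aldehyde carbon. It reasoned that C2 could carry positive charge with the help of its own amino group while C9 came in. That push and pull was expected to take something off the cost. The forecaster argued that an ordinary carbon-carbon single bond would still have to be broken, and that the cyclic array of four atoms should be an unfavourable one for such a shift. The forecaster concluded that the step would be expensive and set its barrier on those grounds.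

On the energy balance the forecaster thought that the trade of a pi bond for a sigma bond would be paid back by the small ring and by the loss of the conjugated diamine. The step was expected to come out close to thermoneutral. From that the forecaster inferred that the migrating carbon should sit about midway between its old and new partners. The old bond to C9 was expected to be stretched, and the new bond to C8 was expected to be somewhat longer still. The transition state should therefore be central.

Now to the geometry of the saddle point. The calculation gives C9-C2 at 2.15 Å and C6-C8 at 1.58 Å and C9-C6 at 2.09 Å at the transition state. For reference, the path starts with C9-C6 measuring 1.51 Å at the reactant end of the path and ends with C6-C8 measuring 1.53 Å at the product end of the path. Set side by side, C6-C8 at the transition state, 1.58 Å, is shorter than C9-C6, 2.09 Å.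

How far has each bond changed? A word on the bookkeeping: the charges are IAO charges and the bond orders are of Wiberg's kind, in the IAO basis, at B3LYP-D3(BJ)/def2-SVP. By that measure C6-C8 has covered 90% of the way to its product bond order at the transition state, and C9-C6 has covered 52% of the way to its product bond order. For the ring closure, C9-C2 has covered 22% of the way to its product bond order. Across these bonds, the three forming and breaking bonds have made 55% of their change in bond order on average, and the calculation gives a synchronicity of 0.68 at the transition state. The old double bond appears as C2-C8 with a bond order of 1.00 at the transition state. As for the sequence, along the path C6-C8 changes before C9-C2, and along the path C9-C6 lags behind C6-C8. The path runs in one stage.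

The charges tell where the electrons sit meanwhile. The methylene carbon goes from a charge of -0.28 e on C9 at the reactant end of the path to a charge of -0.41 e on C9 at the transition state. The amino-bearing ring carbon goes from a charge of 0.10 e on C2 at the reactant end of the path to a charge of 0.23 e on C2 at the transition state.

What does all this cost? The convention comes before the figures: energies are given in electronic energy at M06-2X/def2-TZVP//B3LYP-D3(BJ)/def2-SVP in the gas phase, unless something else is named, and a barrier is counted from the minimum at the reactant end of the path. According to the calculation, the same saddle point gives a barrier in electronic energy above the minimum at the reactant end of the path in the gas phase of 49.9 kcal/mol at B3LYP-D3(BJ)/def2-SVP, 52.8 kcal/mol at ωB97M-V/def2-TZVP and 53.4 kcal/mol at M06-2X/def2-TZVP. The balance between the two ends of the path comes out as a reaction energy of 8.0 kcal/mol in electronic energy between the minima at the two ends of the path at M06-2X/def2-TZVP//B3LYP-D3(BJ)/def2-SVP in the gas phase. At this level, and between these minima, the step is more uphill than the forecaster's guess of close to thermoneutral.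

That leaves the verdicts, item by item. On the barrier: the blind forecast of 46.0 kcal/mol for the barrier in electronic energy above the minimum at the reactant end of the path at M06-2X/def2-TZVP//B3LYP-D3(BJ)/def2-SVP in the gas phase came out 7.4 kcal/mol too low. On the bond that breaks: the blind forecast of 2.10 Å for C9-C6 at the transition state came out 0.01 Å too long, which counts as a hit. On the new bond to the formyl carbon: the forecast of 2.20 Å for C6-C8 came out 0.62 Å too long. On the place of the saddle point along the path: the blind forecast that the transition state would be central holds: the transition state is central.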